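How high is the barrier of the step `Cl/[CH:8]=[CH:6]/[CH:5]=[CH2:9].c1cc(C[CH:1]=[O:7])ccn1>>Cl[C@H:8]1[CH:6]=[CH:5][CH2:9][C@@H:1](Cc2ccncc2)[O:7]1`, and what does that number depend on?

C8, one end of the diene chain C8, C6, C5, C9, bears the chlorine, while C9 at the other end is a bare methylene end. C6 and C5 each carry one hydrogen. C1 is the aldehyde carbon, double-bonded to O7, and it carries a hydrogen and a methylene group that leads to a pyridine ring, attached at the position opposite the ring nitrogen. Two bonds form, C9-C1 and C8-O7, so a ring of six atoms closes. C5-C6 rises to a double bond, and C9-C5, C6-C8 and C1-O7 each drop to a single bond. The step drawn here, read from left to right, is a hetero-Diels-Alder reaction of a diene with a heterodienophile. The transition state here is endo, with six reacting atoms in its ring.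

The forecaster reasoned that the carbonyl had only an alkyl group on it and no acid to activate it. The forecaster judged the chlorine on the diene weakly deactivating overall. The forecaster concluded that this uncatalysed step should have a barrier above that of its all-carbon analogue. The forecaster reasoned that two pi bonds would be traded for two new single bonds. It thought the carbonyl pi bond strong to give up, so the energy released should stay below that of the all-carbon analogue. The forecaster thought that the oxygen lone pair should give the product some further stabilization.

Now the numbers need a convention: unless something else is named, an energy here is an electronic energy at ωB97M-V/def2-TZVP on geometries from B3LYP-D3(BJ)/def2-SVP in the gas phase and a barrier is counted from the separated molecules. The calculation finds a barrier of 21.9 kcal/mol above the separated molecules, in electronic energy at ωB97M-V/def2-TZVP//B3LYP-D3(BJ)/def2-SVP in the gas phase. On the height of the climb: the blind forecast of 31.0 kcal/mol for the barrier in electronic energy above the separated molecules at ωB97M-V/def2-TZVP//B3LYP-D3(BJ)/def2-SVP in the gas phase came out 9.1 kcal/mol too high.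

A second starting point is the complex that the two partners form. That zero gives a barrier of 25.7 kcal/mol above the complex of the two partners, in electronic energy at ωB97M-V/def2-TZVP//B3LYP-D3(BJ)/def2-SVP in the gas phase. How far apart do the two zeros lie? Counted from the complex of the two partners the barrier in electronic energy at B3LYP-D3(BJ)/def2-SVP in the gas phase is 6.3 kcal/mol higher than counted from the separated molecules. One caution: in a basis of this size each partner borrows the other's basis functions once the two are close, which lowers the complex and the transition state by a few kcal/mol against the separated molecules (basis-set superposition).

The next question keeps the geometries and changes the method alone. Side by side, on the geometries optimised at B3LYP-D3(BJ)/def2-SVP, the saddle point's and those of the minima on both sides, the barrier in electronic energy above the separated molecules in the gas phase comes to 15.4 kcal/mol at B3LYP-D3(BJ)/def2-SVP, 20.7 kcal/mol at ωB97X-D/6-311+G(d,p), 19.0 kcal/mol at ωB97X-D/def2-SVP and 21.9 kcal/mol at ωB97M-V/def2-TZVP. Step by step, in electronic energy in the gas phase, the change from B3LYP-D3(BJ)/def2-SVP to ωB97X-D/def2-SVP//B3LYP-D3(BJ)/def2-SVP raises the barrier, counted from the separated molecules, by 3.6 kcal/mol. In the same comparison, in electronic energy in the gas phase, the change from B3LYP-D3(BJ)/def2-SVP to ωB97X-D/6-311+G(d,p)//B3LYP-D3(BJ)/def2-SVP raises the barrier, counted from the separated molecules, by 5.3 kcal/mol.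

Where does the step lead? The step delivers a reaction energy of -30.2 kcal/mol between the separate, relaxed molecules of the two sides, in electronic energy at ωB97M-V/def2-TZVP//B3LYP-D3(BJ)/def2-SVP in the gas phase. The blind forecast of -19.0 kcal/mol for the reaction energy in electronic energy between the separate, relaxed molecules of the two sides at ωB97M-V/def2-TZVP//B3LYP-D3(BJ)/def2-SVP in the gas phase came out 11.2 kcal/mol too high. The path shows a reaction energy of -23.8 kcal/mol between the minima at the two ends of the path, in electronic energy at ωB97M-V/def2-TZVP//B3LYP-D3(BJ)/def2-SVP in the gas phase. The path also shows a reaction energy of -23.4 kcal/mol between the minima at the two ends of the path, in electronic energy at B3LYP-D3(BJ)/def2-SVP in the gas phase.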